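Methyl groups stand on or next to the reacting atoms in `C[C:8]([CH:6]=[CH2:5])=[CH2:9].C[N:3]=[O:7]>>C[C:8]1=[CH:6][CH2:5][N:3](C)[O:7][CH2:9]1`. The step drawn here, read from left to right, is a hetero-Diels-Alder reaction of a diene with a heterodienophile.

What is on the left? The diene `[CH2:5]=[CH:6][C:8](=[CH2:9])C` is a chain of four carbons, C5, C6, C8 and C9, with double bonds at C5-C6 and C8-C9 and a single bond at C6-C8. Its methyl group stands on C8, and C6 bears one hydrogen. The heterodienophile `C[N:3]=[O:7]` has a nitrogen-oxygen double bond, N3-O7, with a methyl group on N3.

Which bonds are new? Two bonds form: C5-N3 joins the methylene end C5 to nitrogen, and C9-O7 joins the methylene end C9 to oxygen.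

Which bonds are gone? None breaks. C5-C6 drops to a single bond. C8-C9 drops to a single bond. N3-O7 drops to a single bond. C6-C8 rises to a double bond.

What is on the right? The product `C[C:8]1=[CH:6][CH2:5][N:3](C)[O:7][CH2:9]1` is one molecule, a six-membered ring in which N3 and O7 are neighbours.

The energies are electronic, in the gas phase; both levels are run on one set of geometries, from B3LYP-D3(BJ)/def2-SVP; by reaction energy is meant the difference between the separate, relaxed molecules of the two sides. At B3LYP/def2-SVP this step's reaction energy is -32.8 kcal/mol; at B3LYP-D3(BJ)/def2-SVP it is -37.2 kcal/mol: the reaction energy shifts by -4.4 kcal/mol. Within the class, over 648 counted steps, shifts run from -8.3 kcal/mol to -5.1 kcal/mol in eight cases of ten, with a median of -6.7 kcal/mol; this step, one of those counted, lies over that span. As to a further step of the class, take 6.7 kcal/mol off its reaction energy at B3LYP/def2-SVP to estimate the one at B3LYP-D3(BJ)/def2-SVP; the margin is 1.6 kcal/mol (how far the span above reaches from its median); such a margin covers the move from one level to the other and says nothing of the error left at the second. Worked on this step, -32.8 kcal/mol less 6.7 kcal/mol makes -39.5 kcal/mol, against -37.2 kcal/mol at B3LYP-D3(BJ)/def2-SVP, 2.3 kcal/mol away, outside the margin.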